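The question is what this step does to the ring, bond by bond, and where each ring atom ends up. On the left of `COC(=O)c1ccc(-[n:1]2[n:4][n:7][c:5](C(F)(F)F)[n:2]2)cc1>>COC(=O)c1ccc([N-:1][N+:2]#[C:5]C(F)(F)F)cc1.[N:4]#[N:7]`, a benzene ring sits on N1 and a trifluoromethyl group sits on C5. As drawn, from left to right, this step is a loss of dinitrogen from a 2-substituted tetrazole to a nitrile imine. The benzene ring carries a methyl ester group para to N1. The left side is one molecule, and its heterocycle is a five-membered ring of four nitrogens and one carbon. Read along that ring, the atoms run N1, N4, N7, C5, N2 and back to N1. N2, N4 and N7 carry no substituent. The right side holds two molecules. One is dinitrogen, made of N4 and N7. The other is an open chain that holds N1, N2, C5 and both substituents. Two bonds of the ring break: C5-N7 and N1-N4. N1 and C5 are the two atoms that each lose a ring bond and also carry a substituent. The drawing shows no bond between two atoms that were unbonded on the left. N4-N7, a ring bond on the left, is a triple bond on the right. C5-N2, also a ring bond on the left, is a triple bond in the open chain. The left side carries no formal charges, while the open chain has a formal negative charge on N1 and a formal positive charge on N2. The two reaction energies told here are taken between the separate, relaxed molecules of the two sides, as the product side's energy less the reactant side's; the level is B3LYP-D3(BJ)/def2-SVP in the gas phase, for geometries and harmonic frequencies too; the class is one in which one molecule becomes two. This step's reaction energy is 20.8 kcal/mol in electronic energy and 16.1 kcal/mol with zero-point energy: a correction of -4.7 kcal/mol. Zero-point energy is what vibrations hold even at absolute zero; two molecules made from one have fewer vibrations together than the one had. Taking every class together, over 8,144 computed steps in which one molecule becomes two, none larger than 24 non-hydrogen atoms, around a median of -3.8 kcal/mol, four in five of the corrections lie from -5.0 kcal/mol to -2.4 kcal/mol; without a class to go by, the estimate is the electronic reaction energy less 3.8 kcal/mol, give or take 1.4 kcal/mol. In this one class 274 steps are counted: median correction -5.2 kcal/mol, four fifths of them between -5.4 kcal/mol and -4.8 kcal/mol; this step lies over that range. Knowing the class sharpens the estimate: take 5.2 kcal/mol off the electronic reaction energy of a further step to reach the one with zero-point energy, margin 0.4 kcal/mol, as far as that range reaches from the median; what the margin covers is the correction's spread, not the error of a reaction energy. On this step, by the count of molecules alone, 20.8 kcal/mol less 3.8 kcal/mol gives 17.0 kcal/mol, 0.9 kcal/mol from the computed 16.1 kcal/mol: inside the count's margin of 1.4 kcal/mol. By the class's median, 20.8 kcal/mol less 5.2 kcal/mol, the estimate for this step is 15.6 kcal/mol: a gap of 0.5 kcal/mol to the computed 16.1 kcal/mol, outside the class's margin of 0.4 kcal/mol; here the class's rule comes nearer.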